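`C[Se@@:9](=[O:3])[C:5]1(C=O)CCCCC[CH2:7]1>>C[Se:9][OH:3].O=C[C:5]1=[CH:7]CCCCC1`

`C[Se@:9](=[O:3])[C:5]1(C#N)CCCCC[CH2:7]1>>C[Se:9][OH:3].N#C[C:5]1=[CH:7]CCCCC1`

One class holds both reactions shown: taken from left to right as drawn, either one is a selenoxide syn elimination.

One group separates the two structures: the formyl member carries a formyl group on C5, and the cyano member carries a cyano group there. On the left-hand side of each reaction stands a single molecule, a selenoxide built on a seven-membered carbon ring. C5 is a ring carbon bonded to Se9, Se9 bears a methyl group and a double bond to O3, and the neighbouring ring carbon C7 holds H7. On the right-hand side stand two molecules. One is a small selenium compound, the same for both members, with Se9 bonded to its methyl group and to O3, and with O3 bonded to the former H7. The other is a seven-membered ring with a carbon-carbon double bond, and it holds the changed group. In both members, H7-O3 forms, while H7-C7 and C5-Se9 break. C7-C5 rises to a double bond, and Se9-O3 drops to a single bond. On the left-hand side the formyl or cyano group sits directly on C5, an atom whose bonds change, with C7 next to it. On the right-hand side it sits on C5 again, now one end of the new double bond.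

One definition serves both members: right-hand side less left-hand side, taken between the separate, relaxed molecules of the two sides; reactants and products keep the structures optimised at B3LYP-D3(BJ)/def2-SVP, where their harmonic frequencies are computed as well; reaction energies are ranked with their signs, the more negative being the lower, and not ranked at 1.0 kcal/mol or less apart; neither the level nor the medium changes: each number is a reaction energy at B3LYP-D3(BJ)/def2-SVP in the gas phase; each free energy is that of ideal gases at 1 atm and 298.15 K; where one molecule becomes two, vibration is traded for the free motion of a further molecule, and the entropy so gained puts the reaction energy in free energy below the electronic one.

In electronic energy, -5.0 kcal/mol is computed as the reaction energy of the formyl member, -2.9 kcal/mol as that of the cyano member; the two differ by 2.1 kcal/mol, with the formyl member the lower.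

For the reaction energy in free energy the calculation returns -19.3 kcal/mol for the formyl member and -17.3 kcal/mol for the cyano member; the difference comes to 2.0 kcal/mol, and the lower value belongs to the formyl member.

Subtracting the formyl member's reaction energy from the cyano member's gives the energy of a formal exchange: the cyano member's reaction forwards, the formyl member's backwards.

The formyl member's reaction energy shifts by -14.3 kcal/mol between electronic energy and free energy; the cyano member's shifts by -14.4 kcal/mol; with its sign, the difference is +2.1 kcal/mol before and +2.0 kcal/mol after the change, 0.1 kcal/mol apart.

For this class the count runs over 67 pairs, which draw on 71 reactions: by size, reaction energies shift by 15.4 kcal/mol in the median and differences change by 0.7 kcal/mol; eight in ten differences change by no more than 1.5 kcal/mol; a lower member can be named in electronic energy in 49 pairs: in free energy the same member is lower in 42, the other in 1, and the call is too close in 6; this pair is one of the pairs counted for the class.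

Given a further pair from this class, estimate the difference in free energy by the one in electronic energy; eight times out of ten the two lie within 1.5 kcal/mol; the lower member stays the lower in 42 of 49 pairs that can be ranked; a difference changes by 0.7 kcal/mol in the median, a reaction energy on its own shifts by 15.4 kcal/mol: at least twice as much; the 1.5 kcal/mol reflects how the differences scatter, not how accurate the harmonic treatment is.

This pair's own difference changes by 0.1 kcal/mol between the two settings, within the rule's 1.5 kcal/mol; and the formyl member keeps the lower reaction energy from electronic energy to free energy.

How often such an estimate holds was counted on some computed cases of the class; for further cases it may hold less often.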